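How far does the barrier of this step differ between two kinds of calculation, and what should I allow for on a next step of its class?

Start with what the drawing puts on the reacting atoms: `C=[CH:6]C.[H]/N=[C:2](\C)[N:9](C)N>>C[NH:9]N.[H]/N=[C:2](\C)[C:6](=C)C`. A class here gathers steps in which the same bonds change; in this step a carbon-carbon bond forms, a hydrogen-nitrogen bond forms, a carbon-hydrogen bond breaks and a carbon-nitrogen bond breaks; its fellow members are steps that start from two molecules, from a public data set, recomputed here. Of a structure only the changing bonds, and which of them have an atom in common, decide on membership; 10 non-hydrogen atoms is the largest member's size.

One molecule is propene. Its reacting carbon, C6, is the inner alkene carbon: it carries H6, a methyl group and a double bond to the methylene end, and H6 is its one hydrogen. The other molecule is an amidine. Its central carbon, C2, carries a methyl group, a double bond to an imine nitrogen with one hydrogen, and a single bond to N9. That nitrogen carries a methyl group and an amino group besides C2, and neither C2 nor N9 bears a hydrogen as drawn. In the step, C6-H6 breaks and N9-C2 breaks, while C2-C6 forms and N9-H6 forms. At the saddle point C2, C6, H6 and N9 form a ring of four atoms. The products are methylhydrazine, whose N9 now bears the former H6, and a molecule whose imine carbon, C2, is now bonded directly to the alkene carbon C6.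

The geometries come from B3LYP-D3(BJ)/def2-SVP; the barriers, electronic energies in the gas phase, count from the separated molecules. The barrier of this step: 72.1 kcal/mol at B3LYP-D3(BJ)/def2-SVP; 75.1 kcal/mol at ωB97M-V/def2-TZVP; the move, +3.0 kcal/mol. For that change the class's median is +4.6 kcal/mol over 130 steps computed alike; eight of ten lie between +3.1 kcal/mol and +6.4 kcal/mol; this step lies under the lower end of that span. An estimate for a next step of the class computed alike: its barrier at B3LYP-D3(BJ)/def2-SVP and the class's median on top, 1.8 kcal/mol either way, for the barrier at ωB97M-V/def2-TZVP; eight of ten or more of the counted steps bear that out. If nothing is added, this step's barrier at B3LYP-D3(BJ)/def2-SVP is 3.0 kcal/mol off the one at ωB97M-V/def2-TZVP; once the median is added the distance is 1.6 kcal/mol (the sum: 76.7 kcal/mol): within the allowance; the allowance is the greater distance from the median to an end of the span, so a step past the end nearer the median may still lie within it. This step is itself among the 130 steps counted.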